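`C[C:3](C)=[CH2:2].N#Cc1cccc([C:8](=[O:7])[O:4][OH:5])c1`

Start with what sits where. On the alkene, C3 carries two methyl groups and C2 is a bare methylene end. On the other partner, a benzene ring carries a cyano group and, meta to it, the carbonyl carbon C8, which holds O7 and O4; O4 is joined to O5, and O5 holds H5. The whole change as drawn is `C[C:3](C)=[CH2:2].N#Cc1cccc([C:8](=[O:7])[O:4][OH:5])c1>>C[C:3]1(C)[CH2:2][O:5]1.N#Cc1cccc([C:8]([OH:7])=[O:4])c1`. As drawn, from left to right, this step is an epoxidation of an alkene by a peracid (the Prilezhaev reaction).

Reading across the arrow, O5 ends up on both alkene carbons, so C2-O5 and C3-O5 are new bonds. O5-O4 breaks, O5-H5 breaks, and H5-O7 forms, which leaves a carboxylic acid as the second product. Three bonds form and two break.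

The saddle point and the minima on both sides of it were optimised at B3LYP-D3(BJ)/def2-SVP, and every other level here is a single point on those structures. How high is the barrier to moving O5 across to the alkene, and how far does that number differ from level to level? One note before any figure: what follows is electronic energy at B3LYP-D3(BJ)/def2-SVP in the gas phase, with each barrier counted from the separated molecules, wherever nothing else is named.

Begin with a change of basis set: in electronic energy in the gas phase, the change from B3LYP-D3(BJ)/def2-SVP to B3LYP-D3(BJ)/6-31G(d)//B3LYP-D3(BJ)/def2-SVP lowers the barrier, counted from the separated molecules, by 1.8 kcal/mol. The next level stays on that basis set: in electronic energy in the gas phase, the change from B3LYP-D3(BJ)/def2-SVP to B3LYP/6-31G(d)//B3LYP-D3(BJ)/def2-SVP raises the barrier, counted from the separated molecules, by 2.4 kcal/mol. A new functional on the original basis set comes next: in electronic energy in the gas phase, the change from B3LYP-D3(BJ)/def2-SVP to ωB97X-D/def2-SVP//B3LYP-D3(BJ)/def2-SVP raises the barrier, counted from the separated molecules, by 9.3 kcal/mol. The last level brings a new functional and a new basis set: in electronic energy in the gas phase, the change from B3LYP-D3(BJ)/def2-SVP to ωB97M-V/def2-TZVP//B3LYP-D3(BJ)/def2-SVP raises the barrier, counted from the separated molecules, by 10.3 kcal/mol.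

Now for the barriers themselves, in the same order. The starting point is an 8.1 kcal/mol barrier in electronic energy above the separated molecules at B3LYP-D3(BJ)/def2-SVP in the gas phase. The first single point gives a 6.3 kcal/mol barrier in electronic energy above the separated molecules at B3LYP-D3(BJ)/6-31G(d)//B3LYP-D3(BJ)/def2-SVP in the gas phase. The second gives a 10.5 kcal/mol barrier in electronic energy above the separated molecules at B3LYP/6-31G(d)//B3LYP-D3(BJ)/def2-SVP in the gas phase. The third gives a 17.4 kcal/mol barrier in electronic energy above the separated molecules at ωB97X-D/def2-SVP//B3LYP-D3(BJ)/def2-SVP in the gas phase. The fourth gives an 18.4 kcal/mol barrier in electronic energy above the separated molecules at ωB97M-V/def2-TZVP//B3LYP-D3(BJ)/def2-SVP in the gas phase.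

What about the whole step, from the two starting molecules to the two products? The level of the geometries gives a reaction energy that comes to -50.8 kcal/mol in electronic energy between the separate, relaxed molecules of the two sides at B3LYP-D3(BJ)/def2-SVP in the gas phase. The single points, in the same order, start with a reaction energy that comes to -49.0 kcal/mol in electronic energy between the separate, relaxed molecules of the two sides at B3LYP-D3(BJ)/6-31G(d)//B3LYP-D3(BJ)/def2-SVP in the gas phase. Next stands a reaction energy that comes to -49.1 kcal/mol in electronic energy between the separate, relaxed molecules of the two sides at B3LYP/6-31G(d)//B3LYP-D3(BJ)/def2-SVP in the gas phase. Then comes a reaction energy that comes to -56.5 kcal/mol in electronic energy between the separate, relaxed molecules of the two sides at ωB97X-D/def2-SVP//B3LYP-D3(BJ)/def2-SVP in the gas phase. The list closes with a reaction energy that comes to -52.6 kcal/mol in electronic energy between the separate, relaxed molecules of the two sides at ωB97M-V/def2-TZVP//B3LYP-D3(BJ)/def2-SVP in the gas phase.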